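`CC(=O)N[CH2:4][CH2:6][S@@:5](C)=[O:3]`

An acetyl amide nitrogen sits on C4 and a sulfinyl sulfur sits on C6 in the reaction as drawn: `CC(=O)N[CH2:4][CH2:6][S@@:5](C)=[O:3]>>CC(=O)N[CH:4]=[CH2:6].C[S:5][OH:3]`. As drawn, from left to right, this step is a sulfoxide syn elimination. The reactant `CC(=O)N[CH2:4][CH2:6][S@@:5](C)=[O:3]` is a chain of two carbons with a group at each end. C4 is a methylene carbon: it carries the amide nitrogen, C6 and two hydrogens, one of them the named H4. The amide nitrogen carries one hydrogen of its own and the acetyl group. C6 is the other methylene carbon, bonded to C4 and S5. S5 carries C6, a methyl group and O3, which is drawn doubly bonded to the sulfur, and S5 is drawn with a defined configuration. The oxygen O3 therefore stands on the atom attached to C6, and H4 stands on the neighbouring carbon C4. Two bonds break and one forms. H4-C4 breaks, and H4 passes to O3, where H4-O3 forms. C6-S5 breaks, which takes the sulfur off the carbon chain. C4-C6 rises to a double bond, and S5-O3 drops to a single bond. The amide group and the methyl group on S5 keep all their bonds as drawn. One reactant gives two products: `[CH2:6]=[CH:4]NC(C)=O`, where the amide nitrogen now stands on a carbon-carbon double bond with C6 as its methylene end, and `C[S:5][OH:3]`, where S5 bears the methyl group and O3, and O3 bears the former H4. Both barriers are electronic energies in the gas phase, counted from the reactant at its lowest located minimum, on geometries from B3LYP-D3(BJ)/def2-SVP. +12.0 kcal/mol: by so much this step's barrier moves from B3LYP-D3(BJ)/def2-SVP, 27.9 kcal/mol, to ωB97M-V/def2-TZVP, 39.9 kcal/mol. Of its class 60 steps are computed alike: for them that move has a median of +12.1 kcal/mol, and eight of ten lie between +9.3 kcal/mol and +13.9 kcal/mol: this step lies inside that span. The barrier at B3LYP-D3(BJ)/def2-SVP with the class's median added came within 2.8 kcal/mol of the barrier at ωB97M-V/def2-TZVP in eight of ten or more of these steps: allow for as much on a next step of the class. This step's own sum, 40.0 kcal/mol, misses its barrier at ωB97M-V/def2-TZVP by 0.1 kcal/mol: within the allowance; with nothing added the two barriers lie 12.0 kcal/mol apart; this step is itself among the 60 steps counted.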